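How high is the barrier of this rearrangement, and from where is that number counted?

Let us take it slowly and begin with the drawing: `Clc1ccccc1/[CH:2]=[CH:7]/[O:9][CH2:5][C:3]#[CH:1]>>Clc1ccccc1[C@@H:2]([CH:1]=[C:3]=[CH2:5])[CH:7]=[O:9]`. C2 carries the chlorophenyl ring, with the chlorine on the ring carbon next to the point of attachment, so the ring sits directly on the C2-C7 double bond. C7 carries O9, and O9 is joined to the methylene carbon C5. C5 bears C3, and C3 is triple-bonded to the terminal carbon C1.

Walk along that chain from C2 to C1 and you pass six atoms, and at the transition state these reacting atoms form a ring of six. C2-C1 forms and O9-C5 breaks. C7-O9 rises to a double bond, which gives the aldehyde. C5-C3 rises to a double bond as well, C3-C1 drops from a triple to a double bond, and C2-C7 drops to a single bond. As drawn, from left to right, this step is a propargyl Claisen-type [3,3]-sigmatropic rearrangement to an allene.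

Before any number, consider what a forecaster expected from the structures alone. The forecaster reasoned that this ether should have a barrier a little above that of an unsubstituted allyl vinyl ether, since the conjugation of the aryl group would be spent. The forecaster reasoned that the new carbonyl should make the reaction clearly downhill, and it thought that the cumulated double bonds and the lost conjugation would temper that gain.

Now we need a convention for the count: the level is ωB97M-V/def2-TZVP//B3LYP-D3(BJ)/def2-SVP in the gas phase and the energies are given in electronic energy, unless something else is named; a barrier is counted from the reactant at its lowest located minimum. The step then has a barrier in electronic energy above the reactant at its lowest located minimum at ωB97M-V/def2-TZVP//B3LYP-D3(BJ)/def2-SVP in the gas phase that comes to 31.5 kcal/mol. The blind forecast of 31.0 kcal/mol for the barrier in electronic energy above the reactant at its lowest located minimum at ωB97M-V/def2-TZVP//B3LYP-D3(BJ)/def2-SVP in the gas phase came out 0.5 kcal/mol too low, which counts as a hit.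

Next, the starting point. Only one molecule reacts here, so there are no partners to separate, but the path has a minimum of its own at its reactant end. Counting the same saddle point from that minimum, the calculation gives a barrier in electronic energy above the minimum at the reactant end of the path at ωB97M-V/def2-TZVP//B3LYP-D3(BJ)/def2-SVP in the gas phase that comes to 30.3 kcal/mol.

Now keep every structure in place and change only the method that supplies the energy. With the saddle point and the minima on both sides kept as optimised at B3LYP-D3(BJ)/def2-SVP, the barrier in electronic energy above the reactant at its lowest located minimum in the gas phase comes to 27.1 kcal/mol at B3LYP-D3(BJ)/def2-SVP, 31.6 kcal/mol at M06-2X/6-311+G(d,p), 29.0 kcal/mol at PBE0-D3(BJ)/def2-SVP, 33.4 kcal/mol at ωB97X-D/def2-SVP and 31.5 kcal/mol at ωB97M-V/def2-TZVP. It helps to read these against the level that supplied the geometries. Taking the entries one at a time, going from B3LYP-D3(BJ)/def2-SVP to PBE0-D3(BJ)/def2-SVP//B3LYP-D3(BJ)/def2-SVP, in electronic energy in the gas phase, raises the barrier, counted from the reactant at its lowest located minimum, by 1.9 kcal/mol. The second comparison runs the same way: going from B3LYP-D3(BJ)/def2-SVP to M06-2X/6-311+G(d,p)//B3LYP-D3(BJ)/def2-SVP, in electronic energy in the gas phase, raises the barrier, counted from the reactant at its lowest located minimum, by 4.5 kcal/mol. The third completes the set: going from B3LYP-D3(BJ)/def2-SVP to ωB97X-D/def2-SVP//B3LYP-D3(BJ)/def2-SVP, in electronic energy in the gas phase, raises the barrier, counted from the reactant at its lowest located minimum, by 6.3 kcal/mol.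

That leaves the place where the step leads. The path ends with a -20.3 kcal/mol reaction energy in electronic energy between the minima at the two ends of the path at ωB97M-V/def2-TZVP//B3LYP-D3(BJ)/def2-SVP in the gas phase. The two sides show a -20.3 kcal/mol reaction energy in electronic energy between the separate, relaxed molecules of the two sides at ωB97M-V/def2-TZVP//B3LYP-D3(BJ)/def2-SVP in the gas phase. The geometry's own method gives a -20.4 kcal/mol reaction energy in electronic energy between the minima at the two ends of the path at B3LYP-D3(BJ)/def2-SVP in the gas phase. The blind forecast of -11.0 kcal/mol for the reaction energy in electronic energy between the separate, relaxed molecules of the two sides at ωB97M-V/def2-TZVP//B3LYP-D3(BJ)/def2-SVP in the gas phase came out 9.3 kcal/mol too high.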